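`CC(=O)OCC[C@@:1]1([O:6]C)[N:5]=[N:9]1`

Two bonds have to break in this step, C1-N5 and C1-N9, and both run from the ring carbon C1 to a nitrogen. The drawing marks no new bond between atoms that start apart, and N5-N9, a double bond on the left, stands as the triple bond of dinitrogen on the right. The reaction as drawn is `CC(=O)OCC[C@@:1]1([O:6]C)[N:5]=[N:9]1>>CC(=O)OCC[C:1][O:6]C.[N:5]#[N:9]`. As drawn, from left to right, this step is a loss of dinitrogen from a diazirine to a carbene.

The reactant `C[O:6][C:1]1(CCOC(C)=O)[N:5]=[N:9]1` holds a three-membered ring of one carbon and two nitrogens. In it C1 has four neighbours: N5, N9, O6 of the methoxy group, and the first carbon of a two-carbon chain that ends in the acetate ester. On the right, `C[O:6][C:1]CCOC(C)=O` keeps O6 and the chain on C1, which then has two neighbours, and N5 and N9 leave as `[N:5]#[N:9]`. Both nitrogens are bonded to each other as well as to C1, so breaking C1-N5 and C1-N9 takes the pair away as one molecule. The ester group at the other end of the chain is drawn alike on both sides.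

The drawing alone leaves the energy profile open. For the numbers that now enter, barriers are counted from the minimum at the reactant end of the path; unless something else is named they are given in electronic energy, in the gas phase, at B3LYP-D3(BJ)/def2-SVP. For the bonds, bond orders are Wiberg bond orders in the IAO basis and charges are IAO charges. The path has a single stage.

Where on it does the transition state lie? The transition state comes at 28% of the stretch of the path in which the bonds change. The atoms to look at there are C1, N5 and N9, with the lengths of C1-N5 and C1-N9. 28% into the stretch of the path in which the bonds change, the electronic energy at B3LYP-D3(BJ)/def2-SVP in the gas phase stands at 27.0 kcal/mol above the minimum at the reactant end of the path; C1-N5 is 1.71 Å long (bond order 0.68), C1-N9 is 2.01 Å long (0.52).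

What does it cost to reach that point? The climb comes out as a 27.0 kcal/mol barrier in electronic energy above the minimum at the reactant end of the path at B3LYP-D3(BJ)/def2-SVP in the gas phase. Beside it stands a 28.9 kcal/mol barrier in electronic energy above the minimum at the reactant end of the path at ωB97M-V/def2-TZVP//B3LYP-D3(BJ)/def2-SVP in the gas phase.

How much of the change in the two breaking bonds has been made there? The two breaking bonds have made 36% of their change in bond order at the transition state, on average: by that measure (under 40% early, over 60% late) it is early; where it lies on the way, in per cent of the stretch, is another measure.

How much is left of C1-N5 and C1-N9 toward the close of the stretch in which they change? 99% into the stretch of the path in which the bonds change, the electronic energy at B3LYP-D3(BJ)/def2-SVP in the gas phase stands at 6.7 kcal/mol above the minimum at the reactant end of the path; C1-N5 is 2.58 Å long (bond order 0.06), C1-N9 is 2.79 Å long (0.04). The point at 99% of that stretch is not the path's end: its energy stands 3.7 kcal/mol above the minimum at the product end of the path. Over the step as a whole, the calculation gives a reaction energy of 3.0 kcal/mol in electronic energy between the minima at the two ends of the path at B3LYP-D3(BJ)/def2-SVP in the gas phase. With the geometries unchanged, a better level, ωB97M-V/def2-TZVP, gives this step a reaction energy of -2.4 kcal/mol. In electronic energy the step is therefore downhill, not uphill.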